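`Fc1cc(F)cc([C:1]#[C:3][CH2:9][B:8]2OCCO2)c1.[CH2:2]=[O:7]>>Fc1cc(F)cc([C:1](=[C:3]=[CH2:9])[CH2:2][O:7][B:8]2OCCO2)c1`

`Fc1c(F)c(F)c([C:1]#[C:3][CH2:9][B:8]2OCCO2)c(F)c1F.[CH2:2]=[O:7]>>Fc1c(F)c(F)c([C:1](=[C:3]=[CH2:9])[CH2:2][O:7][B:8]2OCCO2)c(F)c1F`

One class holds both reactions shown: taken from left to right as drawn, either one is a propargylboration of an aldehyde, in which the far end of the triple bond takes the carbonyl carbon over a ring of six.

Same in both the 3,5-difluorophenyl member and the pentafluorophenyl member: formaldehyde on the left, with its carbon C2 and oxygen O7, and on the right one molecule where there were two. The partner of formaldehyde is a propargyl boronate in each member: a triple bond C1-C3, the methylene carbon C9 on C3, and on C9 the boron B8, held in a five-membered ring with two oxygens and an ethylene bridge. On the right-hand side of both, C1, C3 and C9 make up an allene, and the chain C1, C2, O7 runs from the allene to B8.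

Bond bookkeeping, once for both reactions. Two bonds form: C1-C2 and B8-O7. One breaks: C9-B8. C3-C9 rises to a double bond. O7-C2 drops to a single bond. C1-C3 is drawn triple on the left and double on the right.

The one thing that differs is the aryl group on C1. The 3,5-difluorophenyl member has fluorine on two ring carbons and hydrogen on the remaining three; the pentafluorophenyl member has fluorine on all five of these ring carbons. In both members the ring stands directly on C1, an atom whose bonds change: on the left-hand side at the end of the triple bond, on the right-hand side on the allene carbon that also carries C2. The fluorines stand further off, on ring carbons, and none is on an atom whose bonds change.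

At neither level is a structure relaxed again: reactants and products stand as optimised at B3LYP-D3(BJ)/def2-SVP; neither the kind of energy nor the medium changes: each number is an electronic reaction energy in the gas phase; a difference of 1.0 kcal/mol or less is too close to call; above that, the lower reaction energy is the more negative or less positive one; one definition serves both members: right-hand side less left-hand side, taken between the separate, relaxed molecules of the two sides. Taken at B3LYP-D3(BJ)/def2-SVP, the reaction energy is -48.9 kcal/mol in the 3,5-difluorophenyl member's case and -48.7 kcal/mol in the pentafluorophenyl member's, 0.2 kcal/mol from each other: no lower member is named. The reaction energies at B3LYP-D3(BJ)/def2-TZVP are -43.9 kcal/mol (the 3,5-difluorophenyl member) and -41.8 kcal/mol (the pentafluorophenyl member); the difference comes to 2.1 kcal/mol, and the lower value belongs to the 3,5-difluorophenyl member. Run the pentafluorophenyl member's reaction forwards and the 3,5-difluorophenyl member's backwards, on paper: the energy of that exchange is the pentafluorophenyl member's reaction energy less the 3,5-difluorophenyl member's. From B3LYP-D3(BJ)/def2-SVP to B3LYP-D3(BJ)/def2-TZVP, +5.0 kcal/mol is the shift of the 3,5-difluorophenyl member's reaction energy and +6.9 kcal/mol that of the pentafluorophenyl member's; the difference reads +0.2 kcal/mol at B3LYP-D3(BJ)/def2-SVP and +2.1 kcal/mol at B3LYP-D3(BJ)/def2-TZVP and so changes by 1.9 kcal/mol. For 37 counted pairs from 41 reactions of the class, by size, reaction energies shift by 5.3 kcal/mol in the median and differences change by 1.0 kcal/mol; eight in ten differences change by no more than 2.0 kcal/mol; 26 pairs can be ranked at B3LYP-D3(BJ)/def2-SVP, and at B3LYP-D3(BJ)/def2-TZVP the ranking is unchanged in 25, reversed in none and lost, as too close, in 1; the pairs counted for the class include this pair. Looking ahead to the next pair of this class, the difference at B3LYP-D3(BJ)/def2-SVP is kept as the estimate at B3LYP-D3(BJ)/def2-TZVP, with 2.0 kcal/mol either way covering eight cases out of ten; the lower member stays the lower in 25 of 26 pairs that can be ranked; for a single reaction energy the median shift is 5.3 kcal/mol: at least twice a difference's 1.0 kcal/mol; the accuracy of either level is not what these counts test. In this pair the difference changes by 1.9 kcal/mol, within the rule's 2.0 kcal/mol; the call is too close at B3LYP-D3(BJ)/def2-SVP; at B3LYP-D3(BJ)/def2-TZVP the lower reaction energy belongs to the 3,5-difluorophenyl member.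

How often such an estimate holds was counted on some computed cases of the class; for further cases it may hold less often.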